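Student: If somebody sees only the drawn structures of this rearrangement, how near can a forecast come to the calculated transition state?

Tutor: Let us begin with what the forecaster could see, and what not. It had the reactant `CC[C:9](=[O:5])[CH:3](O)[O:1]C` and the product `CC[C:9]1([O:1]C)[O:5][CH:3]1O`, the list of the bonds that change, the method and the medium. It had no energy, no length and no bond order from the calculation.

The drawing alone tells a good deal. No second molecule takes part and no proton moves. The methoxy oxygen O1 sits on C3, the carbon that also bears the hydroxyl group, and C3 is joined to the ketone carbon C9. In the product C3-O1 is broken and C9-O1 is a new bond. The ketone oxygen O5 reaches over as well, and C3-O5 forms. That closes a three-membered ring of C9, O5 and C3 in the product. The bond C9-O5 drops to a single bond.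

Now the forecast. The forecaster reasoned that a ketone double bond would be given up and a small ring paid for, so the step should cost energy overall. It expected the transition state therefore to be late. The forecaster pictured O1 bridging the two carbons on its passage to C9. It expected the departure of O1 to leave positive character on C3, which should pull O5 in. The forecaster judged the ring closure to be the more advanced part of the motion, so C3-O5 should be the shorter of the two forming bonds. For the barrier, the forecaster argued that the ethyl group on C9 and the hydroxyl group on C3 would help somewhat, but that they would not offset the cost of reorganising three bonds at once with neither acid nor base. It expected a high barrier on that reasoning.

Then comes the calculation, starting with the geometry of the saddle point, where the reacting atoms form a ring of four atoms. The optimised structure has C9-O1 at 1.63 Å at the transition state. For this bond, the forecast of 1.95 Å for C9-O1 came out 0.32 Å too long. The ring-closing contact comes next, and the same structure shows C3-O5 at 2.19 Å. The forecast of 1.85 Å for C3-O5 came out 0.34 Å too short. The breaking bond completes the set with C3-O1 at 2.15 Å, against C3-O1 at 1.39 Å at the reactant end of the path.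

How far has each bond come in terms of bond order? A word on terms is needed here: by bond order is meant the Wiberg bond order in the IAO basis, by charge the IAO charge, at B3LYP-D3(BJ)/def2-SVP. On that scale C3-O1 has covered 77% of the way to its product bond order at the transition state, and C9-O1 has covered 59% of the way to its product bond order. For the ring closure, C3-O5 has covered 23% of the way to its product bond order. The forecast that the ring closure would be the more advanced part, with C3-O5 the shorter forming bond, does not hold. As a measure of the whole, on average the three forming and breaking bonds stand at 53% of their change in bond order. On the position of the saddle point along the path: the blind forecast that the transition state would be late does not hold: the saddle point is central.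

The energies remain, and they need a convention: unless something else is named, an energy here is an electronic energy at ωB97M-V/def2-TZVP on geometries from B3LYP-D3(BJ)/def2-SVP in the gas phase, and a barrier is counted from the minimum at the reactant end of the path. Between the two ends the calculation finds a reaction energy of 17.9 kcal/mol in electronic energy between the minima at the two ends of the path at ωB97M-V/def2-TZVP//B3LYP-D3(BJ)/def2-SVP in the gas phase. The climb to the saddle point is a barrier in electronic energy above the minimum at the reactant end of the path at ωB97M-V/def2-TZVP//B3LYP-D3(BJ)/def2-SVP in the gas phase that comes to 66.0 kcal/mol. As to that height, the blind forecast of 48.0 kcal/mol for the barrier in electronic energy above the minimum at the reactant end of the path at ωB97M-V/def2-TZVP//B3LYP-D3(BJ)/def2-SVP in the gas phase came out 18.0 kcal/mol too low.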